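What can be read off the drawings alone? In `C=[C:2](C)[NH2:3]` the carbon C2 carries a methyl group, a terminal methylene group through a double bond, and the amino nitrogen N3. In `CC(C)[CH2:5][NH2:8]` the carbon C5 carries an isopropyl group, the hydrogen H5 and the amino nitrogen N8, which in turn bears H8. The products are the imine `[H]/[N:8]=[CH:5]/C(C)C`, the alkene `C=[CH:2]C` and ammonia, `[NH3:3]`.

Which bonds have to change? H5-C2 forms and H8-N3 forms. C5-H5 breaks, N8-H8 breaks and C2-N3 breaks. C5-N8 rises to a double bond. The reacting atoms form a ring of six atoms at the transition state.

What would one say without a computer? The forecaster reasoned that a cyclic arrangement with two hydrogens in flight and a stretching heavy-atom bond should cost well above an ordinary proton transfer. It reasoned that N8-H8 would turn acidic as N8 gained double-bond character toward C5, and that N3 would accept the hydrogen readily. The forecaster expected the hydrogen motions to be the most advanced at the saddle point. C2-N3, as the heavy-atom motion, was expected to be behind N8-H8 in bond-order change, and it should be clearly stretched but not ruptured.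

Bond orders (Wiberg, IAO basis) and IAO charges are ours, at B3LYP-D3(BJ)/def2-SVP on the geometries of the RGD1 data set. The saddle point and the energies are that set's own: electronic energies at B3LYP-D3/TZVP in the gas phase, each side as the set optimised it, each molecule on its own. The set assigned the saddle point to this reaction with a trained classifier, and it reports no path followed from it at a DFT level.

What has to be known next is the geometry. The optimised saddle point has H5-C2 at 1.24 Å and H8-N3 at 1.19 Å and C5-H5 at 1.69 Å and N8-H8 at 1.44 Å and C2-N3 at 1.51 Å at the transition state. On the nitrogen-hydrogen distance, the forecast of 1.28 Å for N8-H8 is 0.16 Å shorter than the calculated value. The forecast of 1.95 Å for C2-N3 is 0.44 Å longer than the calculated value.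

Lengths of unlike bonds are awkward to set side by side, and each bond's share of its change is the cleaner question. For the two bonds of N3: H8-N3 has made 59% of its change in bond order, and C2-N3 has made 20% of its change in bond order. The donor side is next: N8-H8 has made 63% of its change in bond order, and C5-H5 has made 74% of its change in bond order. The calculation leaves C2-N3 with a bond order of 0.91. As to the two bonds that were ranked, the blind forecast that N8-H8 would be further along than C2-N3 at the transition state holds: at the transition state, C2-N3 is less advanced than N8-H8. What of the new carbon-hydrogen bond? H5-C2 is further along than C2-N3 at the transition state. The bond that gains double-bond character appears as C5-N8 with a bond order of 1.49 at the transition state. Where does the whole picture stand between the two sides? On average the several forming and breaking bonds stand at 57% of their change in bond order, and the saddle point is central.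

Only now the energies. How high is the climb? The computed result is a 72.1 kcal/mol barrier above the separate reactants. Set against that number, the blind forecast of 40.0 kcal/mol for the barrier lies 32.1 kcal/mol under the calculated value. How do the two sides compare? The three products against the two reactants give a reaction energy of 16.0 kcal/mol. What remains is the way back, which shows a 56.1 kcal/mol reverse barrier above the separate products.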